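Start at the reactant end of the path, where no bond has yet begun to change. The step as drawn is `COC(=O)C[C:1]1=[CH:4][C@:9](C)([C:6](=O)OC)[CH:8]=[CH:5]1>>COC(=O)C[C:1]1=[CH:5][CH:8]=[C:9](C)[C@H:4]1[C:6](=O)OC`. As drawn, from left to right, this step is a [1,5]-sigmatropic shift of an acyl group around a cyclopentadiene ring.

The reactant is a five-membered carbon ring with two double bonds. Going round it, the atoms run C1, C4, C9, C8, C5 and back to C1. C4-C1 and C5-C8 are the two double bonds, and C1-C5 is the single bond that joins them. C9 is the ring carbon with four single bonds: to C4, to C8, to a methyl group and to C6. C6 is the carbonyl carbon of an ester group. C4, C8 and C5 each carry one hydrogen. C1 carries a side chain: a methylene group, and on it another ester group. That side chain stands next to the reacting atom C4, one ring position along, while C8, on the other side of C9, bears its hydrogen and nothing else.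

The atoms that react are C6, C9 and C4. C6-C9 breaks and C6-C4 forms: the ester group leaves C9 and is bound to C4, the ring neighbour of C9, with its carbonyl oxygen and methoxy group still on C6. The methyl group stays on C9. In the same step the double bonds of the ring shift. C4-C1 drops to a single bond, and C5-C8 drops to a single bond. C1-C5 rises to a double bond, and C9-C8 rises to a double bond. The ring stays five-membered, and the side chain stays on C1.

The product is again a ring with two double bonds, now C1-C5 and C9-C8, joined by the single bond C5-C8. C4 is now the ring carbon with four single bonds: to C1, to C9, to C6 and to its hydrogen. It stands between C1, with the side chain, and C9, with the methyl group. C5 and C8 each keep their one hydrogen. As drawn, C9 is a stereocentre in the reactant and C4 is one in the product.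

How far a bond has come means the share that it has made of its change in Wiberg bond order between the path's two ends; energies are electronic, at B3LYP-D3(BJ)/def2-SVP, in the gas phase, counted from the minimum at the reactant end of the path. This step's barrier is 24.7 kcal/mol and its reaction energy -7.1 kcal/mol. The saddle point has C6-C4 at 1.86 Å (bond order 0.44) and C6-C9 at 1.88 Å (bond order 0.45). At the saddle point the two forming and breaking bonds have come 49% of their way on the mean; its class, 184 steps computed alike, has a median of 49%, with eight of ten from 48% to 52%: this step lies at that median. Of these steps the half with a reaction energy of -2.7 kcal/mol or under has its saddle points at a median of 49%, the other half at 50%: within a point of each other: in this class the two halves do not part; this step is of the half with the lower reaction energies. Three classes computed alike, in the order of their median reaction energies, each with that median and with the median of how far the bonds have come at its saddle points: 163 steps of the kind a 1,3-dipolar cycloaddition of a nitrile imine to an alkyne: -107.9 kcal/mol, 15%; 54 steps of the kind a 1,4-shift of a hydrogen from the syn alkyl group of a carbonyl oxide to its end oxygen: -17.3 kcal/mol, 44%; this step's own class, 184 steps: -2.7 kcal/mol, 49%. In this step's class the bonds have come within 3 points of the class's median in eight of ten or more of the steps: so much to allow for on a next step of the class.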